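Which bonds have to be made and broken in `O=[c:5]1[o:9][n:6][c:7]([CH3:8])[o:2]1>>[CH3:8][N:6]=[C:7]=[O:2].O=[C:5]=[O:9]`, among C5, C7, C8, N6, O2 and O9?

The step drawn here, read from left to right, is a loss of carbon dioxide from a dioxazolone to an isocyanate (the Lossen type).

What stands on the left? One molecule, a five-membered ring of C5, O9, N6, C7 and O2, with O2 joined back to C5. C5 carries a carbonyl oxygen outside the ring, C7 carries the methyl carbon C8, and N6 carries nothing beyond its two ring neighbours.

What stands on the right? Two molecules: methyl isocyanate, with the chain C8, N6, C7, O2, and carbon dioxide, with C5 between O9 and its carbonyl oxygen.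

Which bonds change? C8-N6 forms: C8 passes from C7 to N6, and C8-C7 breaks. N6-O9 breaks, and C5-O2 breaks. C7-O2 rises to a double bond, and O9-C5 rises to a double bond.

The comparison is of electronic energies in the gas phase; reaction energies are differences between the separate, relaxed molecules of the two sides; the geometries come from B3LYP-D3(BJ)/def2-SVP and stay the same at both levels. This step's reaction energy is -35.4 kcal/mol at M06-2X/def2-TZVP and -33.6 kcal/mol at ωB97M-V/def2-TZVP: the reaction energy shifts by +1.8 kcal/mol. Over 256 counted steps of this class, the shift has its median at +1.6 kcal/mol; +1.4 kcal/mol to +1.9 kcal/mol holds eight of ten; this step, one of those counted, lies inside that span. For a further step in this class, its reaction energy at M06-2X/def2-TZVP plus 1.6 kcal/mol stands for the one at ωB97M-V/def2-TZVP; the margin is 0.3 kcal/mol, as far as that span reaches from the median; the margin is on the shift between the two levels alone, not on how accurate either level is. For this step the rule yields -35.4 kcal/mol plus 1.6 kcal/mol, that is -33.8 kcal/mol, against -33.6 kcal/mol at ωB97M-V/def2-TZVP, 0.2 kcal/mol away, inside the margin.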